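How much does the barrier of this step depend on the level of theory I pick?

Let us begin with the drawing, before any energy: `COc1cccc([C:2]#[N+:3][N-:4]/[C:9](OC)=[N:5]/C)c1>>COc1cccc(-[c:2]2[n:5](C)[c:9](OC)[n:4][n:3]2)c1`. On the left, C2 carries the benzene ring, and that ring has a methoxy group meta to C2. C2 is joined to N3 by a triple bond. N3 bears the positive formal charge, and its neighbour N4 bears the negative one. N4 is bonded to C9, which carries a methoxy group of its own and a double bond to N5, and N5 carries a methyl group. C2 and N5 are the two ends of that chain of atoms. The new bond is C2-N5, and it closes the ring of the product. That ring counts five atoms. As drawn on the right, C2-N3 drops to a double bond, C9-N5 drops to a single bond and N4-C9 rises to a double bond. The product carries no formal charges.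

The step drawn here, read from left to right, is a ring closure of an N-imidoyl nitrile imine to a 4H-1,2,4-triazole.

Your question needs one fixed set of structures. The saddle point and the minima on both sides were optimised at B3LYP-D3(BJ)/def2-SVP, and every other level is a single point on those geometries. Two things are open. How high is the barrier at the geometry's own level, and what does each other level give on the same structures?

The setting, unless another is named: electronic energy, B3LYP-D3(BJ)/def2-SVP, the gas phase, with a barrier measured from the reactant at its lowest located minimum. At the geometry's own level, the step has a 5.6 kcal/mol barrier at B3LYP-D3(BJ)/def2-SVP in the gas phase, in electronic energy, above the reactant at its lowest located minimum. The step as a whole comes with a -50.6 kcal/mol reaction energy at B3LYP-D3(BJ)/def2-SVP in the gas phase, in electronic energy, between the reactant and the product, each at its lowest located minimum.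

Now take the other levels one at a time. The next level keeps the basis set and changes the functional, and its single point yields a 5.9 kcal/mol barrier at PBE0-D3(BJ)/def2-SVP//B3LYP-D3(BJ)/def2-SVP in the gas phase, in electronic energy, above the reactant at its lowest located minimum. For the whole step, the same single point yields a -56.2 kcal/mol reaction energy at PBE0-D3(BJ)/def2-SVP//B3LYP-D3(BJ)/def2-SVP in the gas phase, in electronic energy, between the reactant and the product, each at its lowest located minimum. With B3LYP-D3(BJ)/def2-SVP as the reference, PBE0-D3(BJ)/def2-SVP//B3LYP-D3(BJ)/def2-SVP moves the barrier, counted from the reactant at its lowest located minimum, by no more than 0.3 kcal/mol, in electronic energy in the gas phase: the two values count as about the same.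

Two levels remain, and each brings another functional and another basis set. The first of them assigns the step a 4.7 kcal/mol barrier at ωB97M-V/def2-TZVP//B3LYP-D3(BJ)/def2-SVP in the gas phase, in electronic energy, above the reactant at its lowest located minimum. From reactant to product it assigns a -58.2 kcal/mol reaction energy at ωB97M-V/def2-TZVP//B3LYP-D3(BJ)/def2-SVP in the gas phase, in electronic energy, between the reactant and the product, each at its lowest located minimum. With B3LYP-D3(BJ)/def2-SVP as the reference, ωB97M-V/def2-TZVP//B3LYP-D3(BJ)/def2-SVP moves the barrier, counted from the reactant at its lowest located minimum, by no more than 0.9 kcal/mol, in electronic energy in the gas phase: the two values count as about the same.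

The remaining level keeps that basis set and changes the functional again, and its single point yields a 5.8 kcal/mol barrier at ωB97X-D/def2-TZVP//B3LYP-D3(BJ)/def2-SVP in the gas phase, in electronic energy, above the reactant at its lowest located minimum. From reactant to product there stands a -56.5 kcal/mol reaction energy at ωB97X-D/def2-TZVP//B3LYP-D3(BJ)/def2-SVP in the gas phase, in electronic energy, between the reactant and the product, each at its lowest located minimum. With B3LYP-D3(BJ)/def2-SVP as the reference, ωB97X-D/def2-TZVP//B3LYP-D3(BJ)/def2-SVP moves the barrier, counted from the reactant at its lowest located minimum, by no more than 0.2 kcal/mol, in electronic energy in the gas phase: the two values count as about the same.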